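`COC[C:8](COC)=[S+:5][O-:9].C[C:4]#[CH:2]`

Look first at what sits on the atoms that will react. In the sulfine, C8 carries two methoxymethyl groups and is double-bonded to S5, and S5 carries O9, the atom with the negative formal charge. On the alkyne, C4 carries the methyl group and C2 carries one hydrogen. The reaction as drawn is `COC[C:8](COC)=[S+:5][O-:9].C[C:4]#[CH:2]>>COC[C:8]1(COC)[S:5][O:9][C:4](C)=[CH:2]1`.

As drawn, from left to right, this step is a 1,3-dipolar cycloaddition of a sulfine (a thiocarbonyl oxide) to an alkyne.

Two bonds form, C8-C2 and O9-C4, and C8-S5 drops to a single bond. The product is a five-membered ring of C8, S5, O9, C4 and C2, with a double bond left between C2 and C4.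

How hard should this be? The forecaster reasoned that propyne is an unactivated partner, so the barrier should exceed that of an electron-poor alkyne. The two methoxymethyl groups were expected to add slightly to the barrier compared with a bare sulfine. The forecaster reasoned that giving up a weak carbon-sulfur pi bond and an alkyne pi bond for two new single bonds should make the reaction clearly downhill. It expected the modest sulfur-oxygen single bond to temper that gain.

One note before the heights: unless something else is named, an energy here is an electronic energy at ωB97M-V/def2-TZVP on geometries from B3LYP-D3(BJ)/def2-SVP in the gas phase, and a barrier is counted from the separated molecules. The calculation finds a barrier of 19.7 kcal/mol in electronic energy above the separated molecules at ωB97M-V/def2-TZVP//B3LYP-D3(BJ)/def2-SVP in the gas phase. As to the height of the step, the blind forecast of 18.0 kcal/mol for the barrier in electronic energy above the separated molecules at ωB97M-V/def2-TZVP//B3LYP-D3(BJ)/def2-SVP in the gas phase lies 1.7 kcal/mol under the calculated value and counts as a hit.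

That bare figure is only the start, and the same saddle point can be quoted in other kinds of energy. Zero-point energy is the vibrational energy that a molecule keeps even at the bottom of its well. With that term in, the step shows a barrier of 21.0 kcal/mol in electronic energy with zero-point energy above the separated molecules at ωB97M-V/def2-TZVP//B3LYP-D3(BJ)/def2-SVP in the gas phase. Enthalpy comes next, with a barrier of 20.2 kcal/mol in enthalpy above the separated molecules at ωB97M-V/def2-TZVP//B3LYP-D3(BJ)/def2-SVP in the gas phase.

Free energy is the number a synthetic chemist tends to ask for, and here it comes as a barrier of 33.6 kcal/mol in free energy (harmonic, 1 atm) above the separated molecules at ωB97M-V/def2-TZVP//B3LYP-D3(BJ)/def2-SVP in the gas phase. Going from electronic energy to free energy (harmonic, 1 atm) at B3LYP-D3(BJ)/def2-SVP in the gas phase raises the barrier, counted from the separated molecules, by 13.9 kcal/mol. Treating the low modes separately gives a barrier of 33.4 kcal/mol in free energy (low modes after Grimme, 1 atm) above the separated molecules at ωB97M-V/def2-TZVP//B3LYP-D3(BJ)/def2-SVP in the gas phase. Changing the standard state gives a barrier of 31.7 kcal/mol in free energy (harmonic, 1 M) above the separated molecules at ωB97M-V/def2-TZVP//B3LYP-D3(BJ)/def2-SVP in the gas phase. With both changes in place, the step shows a barrier of 31.5 kcal/mol in free energy (low modes after Grimme, 1 M) above the separated molecules at ωB97M-V/def2-TZVP//B3LYP-D3(BJ)/def2-SVP in the gas phase.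

Now for where the step leads. The two sides show a -55.7 kcal/mol reaction energy in electronic energy between the separate, relaxed molecules of the two sides at ωB97M-V/def2-TZVP//B3LYP-D3(BJ)/def2-SVP in the gas phase. The blind forecast of -40.0 kcal/mol for the reaction energy in electronic energy between the separate, relaxed molecules of the two sides at ωB97M-V/def2-TZVP//B3LYP-D3(BJ)/def2-SVP in the gas phase lies 15.7 kcal/mol over the calculated value. The path shows a -45.2 kcal/mol reaction energy in electronic energy between the minima at the two ends of the path at ωB97M-V/def2-TZVP//B3LYP-D3(BJ)/def2-SVP in the gas phase. The geometry method shows a -53.9 kcal/mol reaction energy in electronic energy between the minima at the two ends of the path at B3LYP-D3(BJ)/def2-SVP in the gas phase.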